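Which bonds are new and which are gone in the step `Fc1cc(F)cc([C@@H:4]([CH:8]=[CH2:6])[O:7][C:3](C(Cl)(Cl)Cl)=[NH:5])c1>>Fc1cc(F)cc(/[CH:4]=[CH:8]\[CH2:6][NH:5][C:3](C(Cl)(Cl)Cl)=[O:7])c1`, and what does each side carry at its reacting atoms?

On the left, C4 carries one hydrogen, O7, a vinyl group and a phenyl ring with fluorine atoms at both positions meta to C4; as drawn, C4 is a stereocentre. The vinyl group consists of C8, the inner carbon with one hydrogen, and C6, a terminal methylene carbon doubly bonded to C8. O7 links C4 to C3, which bears the trichloromethyl group and a double bond to N5, and N5 carries one hydrogen.

As drawn, from left to right, this step is a [3,3]-sigmatropic rearrangement of an allylic imidate to an amide (the Overman type).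

The reacting atoms run as a chain from N5 through C3, O7, C4 and C8 to C6, with a double bond at each end of it. On the right stands an amide: C3 is its carbonyl carbon, bonded to O7, N5 and the trichloromethyl group, and N5 bears C6 and one hydrogen. The new bond is N5-C6, which joins the two ends of the chain. The bond that is gone is O7-C4. C3-O7 rises to a double bond, and N5-C3 drops to a single bond. At the other end of the chain, C4-C8 rises to a double bond, and C8-C6 drops to a single bond. C4, the stereocentre of the left side, is an alkene carbon on the right, where the phenyl ring on C4 and the methylene carbon C6 on C8 stand cis to each other as drawn.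

One set of geometries, optimised at B3LYP-D3(BJ)/def2-SVP, serves both levels; the energies are electronic, in the gas phase; by reaction energy is meant the difference between the reactant and the product, each at its lowest located minimum. For this step the calculation gives a reaction energy of -21.3 kcal/mol at B3LYP-D3(BJ)/def2-SVP and of -17.1 kcal/mol at ωB97M-V/def2-TZVP, a shift of +4.2 kcal/mol. Among the 279 steps counted for this class, shifts run from +0.6 kcal/mol to +4.7 kcal/mol in eight cases of ten, with a median of +2.6 kcal/mol; among those counted, this step lies inside that span. For a further step of this class, add 2.6 kcal/mol to its reaction energy at B3LYP-D3(BJ)/def2-SVP to estimate the one at ωB97M-V/def2-TZVP; 2.1 kcal/mol is the margin (how far that span reaches from its median); such a margin covers the move from one level to the other and says nothing of the error left at the second. On this step: -21.3 kcal/mol plus 2.6 kcal/mol gives -18.7 kcal/mol; the calculation at ωB97M-V/def2-TZVP has -17.1 kcal/mol; the two values lie 1.6 kcal/mol apart, inside the margin.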